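`C[C@H:3]1[CH:5]=[C:4](c2ccc([N+](=O)[O-])cc2)[CH2:1][S:6]1(=O)=O`

What does replacing the 4-nitrophenyl group on C4 by fluorine do to the loss of sulfur dioxide from this ring?

Let us begin with the drawings. The 4-nitrophenyl member is `C[C@H:3]1[CH:5]=[C:4](c2ccc([N+](=O)[O-])cc2)[CH2:1][S:6]1(=O)=O`, and the fluoro member is `C[C@H:3]1[CH:5]=[C:4](F)[CH2:1][S:6]1(=O)=O`. Both drawings show a five-membered ring with a sulfur atom bearing two oxygen atoms. C3 carries a methyl group in both members, and C1 is a plain methylene carbon. The two bonds that break are C3-S6 and C1-S6. As the ring opens, C3-C5 rises to a double bond, C4-C1 rises to a double bond, and C5-C4 drops to a single bond. The varied group therefore stands on C4: it sits next to C1, which loses its bond to sulfur, and two bonds away from C3.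

From the structures alone, the forecaster pictured a delocalized array over C1, C4, C5 and C3 at the transition state. It reasoned that an electron-poor aryl ring on C4 would conjugate with this array and stabilise the transition state beyond the reactant. The forecaster expected fluorine to offer far less, since fluorine would extend no conjugation. The forecaster concluded that the 4-nitrophenyl member would have the lower barrier. The forecaster also guessed a figure for the gap between the two barriers.

Barriers are counted from the reactant at its lowest located minimum; unless something else is named they are given in electronic energy, in the gas phase, at ωB97M-V/def2-TZVP//B3LYP-D3(BJ)/def2-SVP. The blind forecast that the 4-nitrophenyl member would have the lower barrier does not hold: the barrier in electronic energy above the reactant at its lowest located minimum at ωB97M-V/def2-TZVP//B3LYP-D3(BJ)/def2-SVP in the gas phase for the fluoro member, 36.2 kcal/mol, is lower than that for the 4-nitrophenyl member, 37.9 kcal/mol. As for the size of the gap, the blind forecast of 1.5 kcal/mol for the gap by which the 4-nitrophenyl member would lie below the other, both barriers taken in electronic energy above the reactant at its lowest located minimum at ωB97M-V/def2-TZVP//B3LYP-D3(BJ)/def2-SVP in the gas phase, came out 3.2 kcal/mol too large. Set against the fluoro member, the barrier in electronic energy above the reactant at its lowest located minimum at ωB97M-V/def2-TZVP//B3LYP-D3(BJ)/def2-SVP in the gas phase of the 4-nitrophenyl member lies 1.7 kcal/mol above that of the fluoro member. The structures themselves were optimised at another level, and there the barrier in electronic energy above the reactant at its lowest located minimum at B3LYP-D3(BJ)/def2-SVP in the gas phase for the 4-nitrophenyl member, 24.1 kcal/mol, is higher than that for the fluoro member, 21.6 kcal/mol.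

Where does the step end once the two products have separated? In the calculation, the reaction energy in electronic energy between the separate, relaxed molecules of the two sides at ωB97M-V/def2-TZVP//B3LYP-D3(BJ)/def2-SVP in the gas phase for the fluoro member, 15.7 kcal/mol, is lower than that for the 4-nitrophenyl member, 19.4 kcal/mol.

Now we can look inside each transition state, one bond at a time. Bond orders are Wiberg bond orders in the IAO basis and charges are IAO charges, at B3LYP-D3(BJ)/def2-SVP. The transition state is central in both members. C1-S6 is the breaking bond next to the carbon that holds the varied group, and C3-S6 is the other one. For these two bonds, and for the atoms C3 and S6, the two members are about the same in the share of its change in bond order that C3-S6 has made, the share of its change in bond order that C1-S6 has made, the charge on C3 and the charge on S6, all at the transition state. Now take C1 itself, the carbon beside the varied group: the charge on C1 at the transition state of the 4-nitrophenyl member, -0.34 e, is more positive than that at the transition state of the fluoro member, -0.39 e.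

Does the charge on C1 go along with the barrier here?

In this pair the lower barrier in electronic energy above the reactant at its lowest located minimum at ωB97M-V/def2-TZVP//B3LYP-D3(BJ)/def2-SVP in the gas phase goes with the more negative charge on C1 at the transition state.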